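Note to self: start from the drawing, numbers come later. The step as drawn: `CCc1cn[c:2]([N:8]=[N+:4]=[N-:1])[n:3]c1>>CCc1cn[c:2]2[n:8][n:4][n:1][n:3]2c1`.

On the left there is a six-membered ring with two ring nitrogens, and an ethyl group on the carbon across from C2. The ethyl group stays on its carbon on both sides of the arrow. C2 carries the azide chain: N8 is bonded to C2, then N4, then N1 at the open end. The formal charges on the left are plus on N4 and minus on N1. Right next to C2 in the ring sits N3, a ring nitrogen with no group on it. The other ring nitrogen also flanks C2, and it gains no new bond on the right. So N1 and N3 are the pair to watch: N3-N1 forms, and it is the one new bond in the drawing.

On the right, the structure has a five-membered ring fused to the six-membered one. C2 and N3 are shared between the two rings, and N8, N4 and N1 make up the rest of the new ring. The right side is drawn with no formal charges. No hydrogen moves, no atom leaves and none comes in: one molecule goes to one molecule.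

The step drawn here, read from left to right, is an azide-tetrazole ring closure.

Height and position of the barrier are what the drawing leaves open, and those go to the calculation. Conventions for these notes: what follows is electronic energy at B3LYP-D3(BJ)/def2-SVP in the gas phase, with each barrier counted from the minimum at the reactant end of the path, wherever nothing else is named. Also, by bond order is meant the Wiberg bond order in the IAO basis.

Look at N3-N1 on the way up. Once 26% of the stretch of the path in which the bonds change lies behind, the electronic energy at B3LYP-D3(BJ)/def2-SVP in the gas phase has come to 22.6 kcal/mol above the minimum at the reactant end of the path; N3-N1 measures 2.16 Å (bond order 0.25).

Where does the transition state lie? The transition state comes at 48% of the stretch of the path in which the bonds change.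

How high is the barrier? The calculation has a barrier that comes to 24.6 kcal/mol in electronic energy above the minimum at the reactant end of the path at B3LYP-D3(BJ)/def2-SVP in the gas phase. Beside that number stands a barrier that comes to 23.8 kcal/mol in electronic energy above the minimum at the reactant end of the path at ωB97M-V/def2-TZVP//B3LYP-D3(BJ)/def2-SVP in the gas phase.

How far has the bond change come at that saddle point? Judged by how far the bond change has come at the transition state, 39% (under 40% early, over 60% late), the transition state is early; the per cent of the stretch says where it lies on the way, which is another measure.

At what point has N3-N1 made half of its change? N3-N1 reaches half of its change at 59% of the stretch of the path in which the bonds change.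

The path runs in one stage.

Back to N3-N1 again, on the way down. Once 96% of the stretch of the path in which the bonds change lies behind, the electronic energy at B3LYP-D3(BJ)/def2-SVP in the gas phase has come to 10.6 kcal/mol above the minimum at the reactant end of the path; N3-N1 measures 1.45 Å (bond order 1.09).

From the point at 96% of that stretch the energy has 5.2 kcal/mol yet to fall to the minimum at the product end of the path. The calculation puts the step at a 5.4 kcal/mol reaction energy in electronic energy between the minima at the two ends of the path at B3LYP-D3(BJ)/def2-SVP in the gas phase.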